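At the reactant end of the path stand two separate partners, and the change between them is drawn in one line: `O=c1o[cH:5][cH:6][cH:9][cH:1]1.c1coc([CH:4]=[CH2:7])n1>>O=C1O[C@H:5]2[CH:6]=[CH:9][C@@H:1]1[CH2:7][C@H:4]2c1ncco1`. The step drawn here, read from left to right, is a Diels-Alder reaction of a 2-pyrone with an alkene.

One partner, `O=c1o[cH:5][cH:6][cH:9][cH:1]1`, is a six-membered ring of five carbons and one oxygen. The ring oxygen is bonded to C5 on one side and to the unlabelled carbonyl carbon on the other, and this carbonyl carbon is bonded to C1. Going round the ring from C1, the next carbons are C9, C6 and C5, each carrying one hydrogen. The other partner, `c1coc([CH:4]=[CH2:7])n1`, is a five-membered ring containing one oxygen and one nitrogen, with a vinyl group on the ring carbon between these two atoms. C4 is the vinyl carbon bonded to that ring, and C7 is the methylene end.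

Setting the two sides of the reaction against each other gives the bond changes. C1-C7 forms and C5-C4 forms, so two new bonds join the partners and no atom is lost. C1, C9, C6, C5, C4 and C7 make up a new six-membered ring. The ester bridge stays in place and spans C1 and C5, so the drawn product is bicyclic. C7-C4 drops to a single bond. C1-C9 and C6-C5 drop to single bonds, and C9-C6 rises to a double bond. The five-membered ring stays intact and hangs on C4.

Two conventions apply from here on. Read every energy as electronic energy at B3LYP-D3(BJ)/def2-SVP in the gas phase unless the sentence names something else, and every barrier as measured from the complex of the two partners. Bond orders are Wiberg bond orders in the IAO basis. Along the path the bonds change in one stage.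

Where does the transition state lie on this path? The transition state is reached at 49% of the stretch of the path in which the bonds change. How far have the bond changes come there? Judged by how far the bond changes have come at the transition state, 41% on average (under 40% early, over 60% late), the transition state is central; the per cent of the stretch says where it lies on the way, which is another measure. The atoms to watch at this place are C1 with C7 and C5 with C4: 49% of the way along the stretch of the path in which the bonds change the electronic energy at B3LYP-D3(BJ)/def2-SVP in the gas phase lies 23.0 kcal/mol above the complex of the two partners; C1-C7 measures 2.11 Å (bond order 0.45), C5-C4 measures 2.26 Å (0.34).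

How high does the energy stand at this transition state? The calculation gives a barrier of 23.0 kcal/mol above the complex of the two partners, in electronic energy at B3LYP-D3(BJ)/def2-SVP in the gas phase. Beside it stands a barrier of 25.6 kcal/mol above the complex of the two partners, in electronic energy at ωB97M-V/def2-TZVP//B3LYP-D3(BJ)/def2-SVP in the gas phase.

The same two pairs of atoms, C1 with C7 and C5 with C4, come up again at the next point to look at: 97% of the way along the stretch of the path in which the bonds change the electronic energy at B3LYP-D3(BJ)/def2-SVP in the gas phase lies 6.5 kcal/mol below the complex of the two partners; C1-C7 measures 1.64 Å (bond order 0.92), C5-C4 measures 1.75 Å (0.85). At 97% of that stretch the path is not yet at its end: the energy there lies 8.4 kcal/mol above the minimum at the product end of the path. The step has a reaction energy between the minima at the two ends of the path, in electronic energy at B3LYP-D3(BJ)/def2-SVP in the gas phase that comes to -14.9 kcal/mol. On the same geometries the more reliable ωB97M-V/def2-TZVP gives this step a reaction energy of -22.3 kcal/mol.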